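Notes to self on this fragmentation. What the forecaster could see: the drawn structures, the list of bonds that change, and the method; what it could not see was any number of the calculation. The reactant is `[H]/N=[C:9](\[C:5](N)=N/[H])[CH2:3][CH:2]=O`, and the products are `N=[C:9]=[CH2:3]` and `[H]/N=[C:5](/N)[CH:2]=O`. Reading the drawings: C9 carries an imine nitrogen and is bonded to both C5 and C3. C3 is a methylene group bonded to the formyl carbon C2. C5 carries an amino group and an imine nitrogen. Between reactant and products, C3-C2 breaks, C5-C9 breaks, and C5-C2 forms. C3-C9 rises to a double bond. The reacting atoms C2, C3, C9 and C5 form a ring of four atoms at the transition state.

Now the forecast. The forecaster reasoned that swapping sigma bonds around four centres is geometrically and electronically unfavourable, so it expected a high barrier. It thought that the products should lie above the reactant, and it argued that the trade of two sigma bonds for one sigma and one pi bond should cost energy. The forecaster judged the cumulene product to be high in energy. It also expected the lost conjugation between the two imine units to add to the cost. Some relief was expected: the forecaster thought the formyl group should migrate comparatively well. The forecaster reasoned that the amino group on C5 would stabilise that carbon as C5-C9 stretches. It thought the imine nitrogen on C9 would help the cumulene to develop. For the geometry, the forecaster pictured C5 as substantially detached from C9, and it expected the new C5-C2 bond to be only partly made. The forecaster concluded that the transition state should be late, because it expected an energy cost and a strongly stretched C5-C9.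

The saddle point and the energies are the RGD1 data set's: electronic energies at B3LYP-D3/TZVP in the gas phase, each side as the set optimised it, each molecule on its own. The set assigned the saddle point to this reaction with a trained classifier and reports no path followed from it at a DFT level. Bond orders (Wiberg, IAO basis) and IAO charges are ours, at B3LYP-D3(BJ)/def2-SVP on the set's geometries.

Geometry of the four-atom ring comes next. The optimised saddle point has C5-C2 measuring 1.92 Å at the transition state. On that distance: the forecast of 1.90 Å for C5-C2 came out 0.02 Å too short, which counts as a hit. The amidine carbon and C9 are the other pair to check, and the structure shows C5-C9 measuring 2.27 Å. The forecast of 2.10 Å for C5-C9 came out 0.17 Å too short. For the bond to the formyl carbon I note that C3-C2 at the transition state, 1.60 Å, is shorter than C5-C9, 2.27 Å.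

Bond orders tell how far each bond has changed. C5-C9 has made 78% of its change in bond order at the transition state, and C5-C2 has made 52% of its change in bond order. C3-C2 has made 17% of its change in bond order. Averaged: on average the three forming and breaking bonds stand at 49% of their change in bond order. As for where the saddle point sits, the blind forecast that the transition state would be late does not hold: the saddle point is central.

Energies. The products come with a reaction energy that comes to 26.0 kcal/mol. For the way back there is a reverse barrier of 50.4 kcal/mol above the separate products. In the forward direction the calculation finds a barrier of 76.5 kcal/mol above the reactant. Verdict at this number: the blind forecast of 88.0 kcal/mol for the barrier came out 11.5 kcal/mol too high.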